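Student: What happens, bond by bond, when the ring of this aminotriazole opens to the diazo compound?

Let us begin at the reactant end of the path, where every bond still stands as drawn. The reactant is `C[c:1]1[n:4][n:3][n:9](N)[c:5]1N`. Its ring has five atoms: C1, N4, N3, N9 and C5. C1 carries a methyl group, C5 carries an amino group, and N9 carries an amino group of its own. The product is `C[C:1](=[N+:4]=[N-:3])/[C:5](N)=[N:9]/N`, an open chain. In it C1 holds a diazo group made of N4 and N3, with a formal positive charge on N4 and a formal negative charge on N3, while C5 is drawn with a double bond to N9.

Compare the two drawings. One ring bond is gone: N9-N3 breaks. No new bond is made between atoms that were apart, so the ring simply opens at that place, and the remaining four ring bonds stay as the backbone of the chain. The reacting atoms at the transition state are the five ring atoms themselves.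

That leaves questions which the drawings do not settle. How long is N9-N3 at different places along the way, and what does each place cost in energy? Where on the path does the transition state lie? How high is the barrier?

Two conventions are needed for the answers. On the bonding side, bond orders are Wiberg bond orders in the IAO basis and charges are IAO charges. On the energy side, what follows is electronic energy at B3LYP-D3(BJ)/def2-SVP in the gas phase wherever nothing else is named, with each barrier counted from the minimum at the reactant end of the path.

Now walk along the path and keep your eye on the two nitrogen atoms that are to part. The calculation gives a point near the start of the stretch: at 24% of the stretch of the path in which the bonds change the electronic energy at B3LYP-D3(BJ)/def2-SVP in the gas phase is 15.7 kcal/mol above the minimum at the reactant end of the path, with N9-N3 at 1.68 Å (bond order 0.83).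

Next, where is the top? According to the calculation, the transition state lies at 73% of the stretch of the path in which the bonds change, and judged by how far the bond changes have come, the transition state is late. As for the form of the route, the path runs in one stage.

How high is that top? The calculation gives a 25.4 kcal/mol barrier in electronic energy above the minimum at the reactant end of the path at B3LYP-D3(BJ)/def2-SVP in the gas phase. On the same geometries the second method gives a 30.0 kcal/mol barrier in electronic energy above the minimum at the reactant end of the path at ωB97M-V/def2-TZVP//B3LYP-D3(BJ)/def2-SVP in the gas phase.

Finally, go on past the saddle point to the end of the stretch and look again at the distance between N9 and N3, and at what is left of the bond order between them. There the calculation finds that at 100% of the stretch of the path in which the bonds change the electronic energy at B3LYP-D3(BJ)/def2-SVP in the gas phase is 23.5 kcal/mol above the minimum at the reactant end of the path, with N9-N3 at 2.60 Å (bond order 0.11).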